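`C1C[N+:5]([O-:2])=[CH:9]C1.C/[CH:3]=[CH:6]/CO>>C[C@@H:3]1[C@H:9]2CCC[N:5]2[O:2][C@H:6]1CO`

`C1C[N+:5]([O-:2])=[CH:9]C1.C/[CH:3]=[CH:6]/C>>C[C@@H:3]1[C@H:9]2CCC[N:5]2[O:2][C@H:6]1C`

The two reactions shown share their class: either one, taken from left to right as drawn, is a 1,3-dipolar cycloaddition of a nitrone to an alkene.

Both the hydroxymethyl member and the methyl member start from the same nitrone, a five-membered ring in which N5 carries a positive formal charge, is double-bonded to C9 and holds O2, which carries a negative formal charge. Beside it on the left-hand side of each reaction stands an alkene with a C3-C6 double bond and a methyl group on C3. On the right-hand side of each reaction stands one bicyclic molecule. It has two bonds that the left-hand side lacks: C9-C3 forms and O2-C6 forms. C9-N5 drops to a single bond, and C3-C6 drops to a single bond; no drawn connection between two atoms is gone. The formal charges on N5 and O2 are gone as well. The new ring holds five atoms, C3, C9, N5, O2 and C6, and it shares the C9-N5 bond with the ring of the nitrone. The one group that is changed stands on C6: a hydroxymethyl group in the hydroxymethyl member, a methyl group in the methyl member. C6 is an atom whose bonds change, and the group sits directly on it on both sides of each reaction.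

A reaction energy is, for both members, the difference between the separate, relaxed molecules of the two sides, left-hand side subtracted from right-hand side; what is compared throughout is the electronic reaction energy in the gas phase; lower means more negative or less positive, and a lower member is named only where the two differ by more than 1.0 kcal/mol; the same structures, those optimised at B3LYP-D3(BJ)/def2-SVP, are used at both levels.

At B3LYP-D3(BJ)/def2-SVP the reaction energy of the hydroxymethyl member is -31.9 kcal/mol and that of the methyl member -29.7 kcal/mol; the hydroxymethyl member's reaction energy is the lower of the two, by 2.2 kcal/mol.

At B3LYP-D3(BJ)/def2-TZVP the hydroxymethyl member shows a reaction energy of -23.9 kcal/mol, the methyl member one of -22.8 kcal/mol: the hydroxymethyl member is lower in reaction energy by 1.1 kcal/mol.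

Subtracting the hydroxymethyl member's reaction energy from the methyl member's gives the energy of a formal exchange: the methyl member's reaction forwards, the hydroxymethyl member's backwards.

On going from B3LYP-D3(BJ)/def2-SVP to B3LYP-D3(BJ)/def2-TZVP the reaction energy of the hydroxymethyl member shifts by +8.0 kcal/mol, the one of the methyl member by +6.9 kcal/mol: the difference goes from +2.2 kcal/mol to +1.1 kcal/mol, a change of 1.1 kcal/mol.

In this class, where 542 pairs of 654 reactions are counted, a reaction energy shifts by 7.4 kcal/mol in the median, a difference by 0.6 kcal/mol (sizes only); eight in ten differences change by 1.2 kcal/mol at most; of 389 pairs with a lower member at B3LYP-D3(BJ)/def2-SVP, that member is still the lower at B3LYP-D3(BJ)/def2-TZVP in 358, the other one in none, and the call is too close in 31; this pair is one of the pairs counted for the class.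

On a further pair from this class, the difference at B3LYP-D3(BJ)/def2-TZVP can be put equal to the one at B3LYP-D3(BJ)/def2-SVP, a rule that is off by 1.2 kcal/mol or less eight times out of ten; of the 389 ranked pairs the ranking survives in 358; a difference changes by 0.6 kcal/mol in the median, a reaction energy on its own shifts by 7.4 kcal/mol: at least twice as much; the counts compare one setting with the other and give no verdict on either level.

The rule, applied to this pair, misses by 1.1 kcal/mol, within the 1.2 kcal/mol allowed; and the hydroxymethyl member keeps the lower reaction energy from B3LYP-D3(BJ)/def2-SVP to B3LYP-D3(BJ)/def2-TZVP.

How often such an estimate holds was counted on some computed cases of the class; for further cases it may hold less often.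

For steps of this kind the more reliable ωB97M-V/def2-TZVP puts the reaction energy about 12 kcal/mol lower than B3LYP-D3(BJ)/def2-TZVP does.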